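A: The forecaster thought at once of a shift of a carbon group from one carbon to its neighbour. Here is the step: `[H]/[O+]=[C-:9]/[C:5]([C:7](=C)C)=[CH:8]\C>>C=[C:7](C)[CH:8](C)[C:5]#[C:9]O`.

B: Read me the drawn structures before anything else.

A: In the reactant `[H]/[O+]=[C-:9]/[C:5]([C:7](=C)C)=[CH:8]\C`, C5 carries three carbon neighbours: C9, which bears the hydroxyl oxygen, C8, drawn with a double bond to C5, and C7, the inner carbon of the isopropenyl group. In the product `C=[C:7](C)[CH:8](C)[C:5]#[C:9]O`, C7 sits on C8. So C8-C7 forms and C7-C5 breaks, and the three reacting atoms C5, C7 and C8 make a ring of three at the saddle point.

B: What did the forecaster make of the migrating group?

A: The forecaster reasoned that a vinyl-type carbon could bridge both termini through its pi system. It pictured C7 partly bound to C5 while picking up C8.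

B: And the position of the transition state?

A: The forecaster argued that turning a divalent carbon into a closed-shell alkyne should release a lot of energy. It concluded that the transition state would be early, with C7 expected closer to C5 than to C8.

B: How did it reach a barrier?

A: The forecaster assumed that oxygen donation stabilises the carbene centre and would partly be given up as C9 straightens. It thought that this would keep the barrier from vanishing, and it expected the isopropenyl migrant to bring the barrier down compared with an alkyl one.

B: Then the geometry at the saddle point.

A: The calculation gives lengths of 1.89 Å for C8-C7 and 1.58 Å for C7-C5 at the transition state.

B: What do bond orders mean in this case?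

A: A word on definitions: charges are IAO charges and bond orders are Wiberg bond orders in the IAO basis, at B3LYP-D3(BJ)/def2-SVP on the data set's geometries. The calculation gives C8-C7 with a bond order of 0.48 at the transition state and C7-C5 with a bond order of 0.72. On how far each has come: C8-C7 stands at 49% of its change in bond order, and C7-C5 stands at 28% of its change in bond order.

B: And the pair as a whole?

A: For both: the two forming and breaking bonds have made 38% of their change in bond order on average. The two flanking bonds appear as C9-C5 with a bond order of 1.71 and C8-C5 with a bond order of 1.24.

B: Now energies. By what convention?

A: Throughout, energies are given in electronic energy at B3LYP-D3/TZVP in the gas phase, unless something else is named, and a barrier is counted from the reactant as the data set optimised it on its own. The energies are the RGD1 data set's own, at B3LYP-D3/TZVP; the set assigned the saddle point to this reaction with a trained classifier and reports no path followed from it at a DFT level; bond orders and charges are ours, at B3LYP-D3(BJ)/def2-SVP on the data set's geometries.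

B: How high is the climb?

A: The calculation gives a barrier in electronic energy at B3LYP-D3/TZVP in the gas phase (above the reactant as the data set optimised it on its own) that comes to 43.1 kcal/mol.

B: And the balance between the two sides?

A: The calculation gives a reaction energy in electronic energy at B3LYP-D3/TZVP in the gas phase (between the molecules of the two sides, each as the data set optimised it on its own) that comes to -13.1 kcal/mol. For the way back it gives a 56.2 kcal/mol reverse barrier in electronic energy at B3LYP-D3/TZVP in the gas phase (above the product as the data set optimised it on its own).

B: Go through the verdicts, item by item.

A: On the position of the saddle point: the blind forecast that the transition state would be early holds: this is an early transition state. On the forming bond: the blind forecast of 2.05 Å for C8-C7 at the transition state was 0.16 Å too long.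

B: The breaking bond?

A: On that length: the forecast of 1.85 Å for C7-C5 was 0.27 Å too long.

B: And the barrier?

A: On the height: the blind forecast of 24.0 kcal/mol for the barrier in electronic energy at B3LYP-D3/TZVP in the gas phase (above the reactant as the data set optimised it on its own) was 19.1 kcal/mol too low.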